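Look first at the drawing, `CC[C:2]#[N+:9][N-:5]C.CC[N:8]=[C:3]=[S:6]>>CC[c:2]1[n:9][n:5](C)/[c:3](=[N:8]\CC)[s:6]1`, and at what sits where. An ethyl group is on C2, at one end of the chain of C2, N9 and N5, and a methyl group is on N5 at the other end. N9 carries the formal plus charge and N5 the formal minus charge. In the other molecule an ethyl group is on N8, and the middle carbon, C3, is double-bonded to both N8 and S6.

As drawn, from left to right, this step is a 1,3-dipolar cycloaddition of a nitrile imine to an isothiocyanate.

Reading across the arrow, C2-S6 forms and N5-C3 forms, so C2, N9, N5, C3 and S6 close a five-membered ring. S6-C3 drops to a single bond, and C2-N9 drops from a triple to a double bond. N8 stays outside that ring, still carrying its ethyl group.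

The saddle point between the two sides has five of the six labelled atoms in a ring, and N8-C3 lies outside it. This structure and the minima on both sides were optimised at B3LYP-D3(BJ)/def2-SVP, and each other level is a single point on those geometries. As someone deciding whether to trust a number, I have plain questions. How high is this barrier? What does it come to at the other levels? How far apart do those numbers lie?

Here the level is B3LYP-D3(BJ)/def2-SVP in the gas phase, energies are told in electronic energy and a barrier is measured from the separated molecules, save where something else is named. For this pair of molecules, the calculation arrives at a barrier of 4.3 kcal/mol above the separated molecules, in electronic energy at B3LYP-D3(BJ)/def2-SVP in the gas phase. Next in line stands a barrier of 4.0 kcal/mol above the separated molecules, in electronic energy at PBE0-D3(BJ)/def2-SVP//B3LYP-D3(BJ)/def2-SVP in the gas phase. The last level in the set gives a barrier of 11.3 kcal/mol above the separated molecules, in electronic energy at B3LYP/6-31G(d)//B3LYP-D3(BJ)/def2-SVP in the gas phase.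

Now the far end of the path, the ring product `CC/N=c1/sc(CC)nn1C` set against the two starting molecules. Here the starting level has a -51.6 kcal/mol reaction energy between the separate, relaxed molecules of the two sides, in electronic energy at B3LYP-D3(BJ)/def2-SVP in the gas phase. The next entry is a -59.9 kcal/mol reaction energy between the separate, relaxed molecules of the two sides, in electronic energy at PBE0-D3(BJ)/def2-SVP//B3LYP-D3(BJ)/def2-SVP in the gas phase. The last one is a -43.3 kcal/mol reaction energy between the separate, relaxed molecules of the two sides, in electronic energy at B3LYP/6-31G(d)//B3LYP-D3(BJ)/def2-SVP in the gas phase.

How far does each barrier lie from the one at the geometry's own level? With B3LYP-D3(BJ)/def2-SVP as the reference, PBE0-D3(BJ)/def2-SVP//B3LYP-D3(BJ)/def2-SVP moves the barrier, counted from the separated molecules, by no more than 0.3 kcal/mol, in electronic energy in the gas phase: the two values count as about the same. For the remaining level, with B3LYP-D3(BJ)/def2-SVP as the reference, B3LYP/6-31G(d)//B3LYP-D3(BJ)/def2-SVP gives a barrier, counted from the separated molecules, that is 7.0 kcal/mol higher, in electronic energy in the gas phase.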